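What sits on and next to the reacting atoms in `C[B:8](C)[CH2:6][C:5](C1OCCO1)=[O:1]>>C[B:8](C)[O:1][C:5](C1OCCO1)=[CH2:6]`? Take the left side to begin with. The boron atom B8 carries two methyl groups, and its third bond goes to the methylene carbon C6. C6 is bonded in turn to the carbonyl carbon C5, and C5 holds O1 by a double bond. What is the remaining group on C5? It is a ring substituent. That ring has five members, three carbons and two oxygens, and it is attached through the carbon between its two oxygens. The step drawn here, read from left to right, is a 1,3-shift of boron from carbon to oxygen in an alpha-boryl ketone. Now turn to the right side: what do you find there? You have an alkene whose end carbon C6 is a methylene group and whose other carbon C5 bears the ring and the oxygen O1, and O1 is bonded to boron. Which bonds are new, and which are gone? B8-O1 forms and B8-C6 breaks. In the same step, C6-C5 rises to a double bond and C5-O1 drops to a single bond. Electronic energies in the gas phase are used throughout; the geometries come from B3LYP-D3(BJ)/def2-SVP and stay the same at both levels; each reaction energy is taken between the reactant and the product, each at its lowest located minimum. For this step the calculation gives a reaction energy of -18.4 kcal/mol at M06-2X/def2-TZVP and of -15.0 kcal/mol at ωB97M-V/def2-TZVP: the reaction energy shifts by +3.4 kcal/mol. Among the 68 steps counted for this class, the same change of level shifts the reaction energy by +2.8 kcal/mol in the median, by +2.5 kcal/mol to +3.6 kcal/mol in eight of ten; among those counted, this step lies inside that span. For a further step of this class, add 2.8 kcal/mol to its reaction energy at M06-2X/def2-TZVP to estimate the one at ωB97M-V/def2-TZVP, allowing 0.8 kcal/mol, that span's farthest reach from its median; it is the shift's spread that the margin measures: how near either level comes to the true value is another matter. For this step the rule yields -18.4 kcal/mol plus 2.8 kcal/mol, that is -15.6 kcal/mol; the value computed at ωB97M-V/def2-TZVP is -15.0 kcal/mol; the difference, 0.6 kcal/mol, is inside the margin.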